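Take the step as drawn, and look at which groups sit at its reacting atoms: `O=c1o[cH:8][cH:3][cH:2][cH:9]1.C1CC1[CH:5]=[CH2:6]>>O=C1O[C@H:8]2[CH:3]=[CH:2][C@@H:9]1[CH2:6][C@H:5]2C1CC1`. The step drawn here, read from left to right, is a Diels-Alder reaction of a 2-pyrone with an alkene. What do you see on the left? The pyrone is a six-membered ring that holds one ring oxygen and a carbonyl carbon. C8 is the ring carbon bonded to that oxygen, C9 is the ring carbon bonded to the carbonyl carbon, each carries one hydrogen, and C3 and C2 lie between them. And the alkene? C5 carries a cyclopropyl group and one hydrogen, while C6 is a methylene end. Which atoms become joined? Two bonds form: C9-C6 links the carbonyl side of the pyrone to the methylene end, and C8-C5 links the oxygen side to the carbon with the cyclopropyl group. No bond breaks outright. In the drawing, C3-C8 and C9-C2 each drop to a single bond, C6-C5 drops to a single bond, and C2-C3 rises to a double bond. What do you have on the right? A bicyclic lactone with C8 and C9 as its bridgeheads: one bridge is the ring oxygen with the carbonyl carbon, one is C3 and C2, and one is C6 and C5. The product is drawn with a defined configuration at C8, C9 and C5.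

The two levels differ in how the energy is computed, not in the structures: the geometries are those of B3LYP-D3(BJ)/def2-SVP; reaction energies are differences between the separate, relaxed molecules of the two sides; electronic energies in the gas phase are used throughout. For this step the calculation gives a reaction energy of -26.9 kcal/mol at M06-2X/def2-TZVP and of -30.5 kcal/mol at ωB97M-V/def2-TZVP; that is a shift of -3.6 kcal/mol. For this class (317 counted steps), shifts run from -4.7 kcal/mol to -3.5 kcal/mol in eight cases of ten, with a median of -4.1 kcal/mol; among those counted, this step lies inside that span. As to a further step of the class, the reaction energy at ωB97M-V/def2-TZVP is estimated as the one at M06-2X/def2-TZVP less 4.1 kcal/mol, allowing 0.6 kcal/mol (how far that span reaches from its median); such a margin covers the move from one level to the other and says nothing of the error left at the second. On this step: -26.9 kcal/mol less 4.1 kcal/mol gives -31.0 kcal/mol, where ωB97M-V/def2-TZVP gives -30.5 kcal/mol, a gap of 0.5 kcal/mol, inside the margin.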